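`[Cl:9][C:5][Cl:4].CC(C)(C)OC[C:1]#[CH:8]`

How high is the barrier when dichlorocarbene adds to this alkyne, and how far does that number differ from one calculation to the next?

Let us begin with what sits on the atoms that react. C5 carries the two chlorines, Cl4 and Cl9, and nothing else: it has two bonds, no hydrogen and no formal charge. C1 and C8 are the two ends of the triple bond. C8 is the terminal carbon and carries one hydrogen. C1 carries a methylene group, that methylene is joined to an ether oxygen, and the oxygen carries a tert-butyl group. The reaction, with these labels on it, is `[Cl:9][C:5][Cl:4].CC(C)(C)OC[C:1]#[CH:8]>>CC(C)(C)OC[C:1]1=[CH:8][C@:5]1([Cl:9])[Cl:4]`.

Now read across the arrow, one atom at a time. C5 is bonded to both alkyne carbons on the right, so C5-C1 and C5-C8 are new bonds. Two bonds form and none breaks as drawn: the chlorines remain on C5, the hydrogen remains on C8, and the side chain remains on C1. C1-C8 is drawn triple on the left and double on the right. The product holds a three-membered ring with a double bond inside it, which makes it a cyclopropene. That ring consists of C1, C8 and C5. Count the bonds at C5 again: two go to chlorine and two go to the alkyne carbons, four in all. The ether oxygen and the tert-butyl group stand outside the ring, and none of their bonds changes as drawn. The drawings tell us which atoms join, but the energy of the joining has to come from the calculation.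

Energies are electronic, at B3LYP-D3(BJ)/def2-SVP; the barrier is counted from the complex of the two partners; each number in a solvent rests on single points at the gas-phase geometries and is set against the gas phase; 0.5 kcal/mol or less counts as about the same. The calculation gives the addition of C5 to C1 and C8 a barrier of 3.1 kcal/mol in the gas phase. In acetonitrile the conductor-like model raises the barrier by 0.2 kcal/mol and SMD lowers it by 0.6 kcal/mol: the first counts as about the same as in the gas phase. In toluene the conductor-like model raises the barrier by 0.1 kcal/mol and SMD lowers it by 0.6 kcal/mol: the first counts as about the same as in the gas phase. Acetonitrile and toluene leave the barrier about where the other does, 0.1 kcal/mol apart, both in the conductor-like model. The charges are IAO charges. The labelled atoms are C5 with its chlorines Cl4 and Cl9 and the alkyne carbons C1 and C8; at them C5-C1 and C5-C8 form, and C1-C8 goes from triple as drawn to double as drawn. The labelled atoms bear 0.17 e less charge, whatever its sign, at the transition state than at the reactant end of the path. Of every 100 steps computed alike whose labelled atoms bear over 0.10 e less charge, signs aside, at the transition state, acetonitrile in the conductor-like model lowers the barrier in 31, leaves it about the same in 36 and raises it in 33: this step is one of the 36 with about the same barrier; in SMD acetonitrile lowers this step's barrier.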